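Take this step and ask which bonds you have to make and which you have to break: `FC(F)(F)/[CH:1]=[CH:8]/[CH:7]=[CH2:2].CNC(=O)[CH:5]=[CH2:4]>>CNC(=O)[C@@H:5]1[C@@H:1](C(F)(F)F)[CH:8]=[CH:7][CH2:2][CH2:4]1`. As drawn, from left to right, this step is a Diels-Alder reaction.

You have to make C2-C4 and C1-C5: two bonds form, each joining one end of a four-carbon chain to one carbon of the other molecule. What gives way for them? C8-C1 drops to a single bond, C2-C7 drops to a single bond, and C4-C5 drops to a single bond. C7-C8, drawn single on the left, rises to a double bond, the one double bond you find in the ring on the right.

What are you looking at on the left, then? The diene has its double bonds between C1 and C8 and between C7 and C2. At one end of it, C1 carries a trifluoromethyl group; at the other end, C2 is a methylene carbon. The dienophile has C4 as its methylene end and C5 as the carbon bearing the methylcarbamoyl group.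

And on the right? You have one molecule, a cyclohexene: a six-membered ring with the trifluoromethyl group on C1 and the methylcarbamoyl group on C5, neighbouring ring carbons joined by the new C1-C5 bond. Both of these carbons are drawn with a defined configuration.

Both reaction energies are differences between the separate, relaxed molecules of the two sides, product side less reactant side; everything here is at B3LYP-D3(BJ)/def2-SVP in the gas phase, the geometries and harmonic frequencies too; the class is one in which two molecules become one. The electronic reaction energy of this step, -48.9 kcal/mol, becomes -43.4 kcal/mol with zero-point energy: the correction amounts to +5.5 kcal/mol. Every vibration keeps some energy even at absolute zero, its zero-point energy; one molecule made from two has more vibrations than the two had together. Across all classes, over 22,029 computed steps in which two molecules become one (none larger than 28 non-hydrogen atoms), the correction has a median of +4.5 kcal/mol, and four in five lie between +3.4 kcal/mol and +5.6 kcal/mol; for a similar step of a class not counted here: add 4.5 kcal/mol to its electronic reaction energy; margin 1.1 kcal/mol. That count is mostly of cycloadditions, though, and a whole class of any kind can lie outside its margin. Among 4,083 counted steps of this class the median correction is +5.1 kcal/mol; +3.6 kcal/mol to +5.6 kcal/mol holds four in five; this step lies inside that range. The class's rule gives a further step's reaction energy with zero-point energy as its electronic reaction energy plus 5.1 kcal/mol, give or take 1.5 kcal/mol, as far as that range reaches from the median; neither margin says how accurate a reaction energy is at this level: each measures the spread of the correction. For this step the count of molecules alone leads to -44.4 kcal/mol, the calculation to -43.4 kcal/mol: a gap of 1.0 kcal/mol, inside the count's margin of 1.1 kcal/mol. Worked with the class's median, -48.9 kcal/mol plus 5.1 kcal/mol comes to -43.8 kcal/mol, 0.4 kcal/mol from the computed -43.4 kcal/mol, inside the class's margin of 1.5 kcal/mol; on this step the class's rule is the closer of the two.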